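`C=[C:1]([NH:3]C)[C@@:8](N)(O)[C:4]#N`

Start with what sits where. C8 carries an amino group, a hydroxy group and a cyano group, whose carbon is C4. C8 is joined to C1, an alkene carbon that also bears the methylamino nitrogen N3. Here is the reaction as drawn, and you can read both products off it: `C=[C:1]([NH:3]C)[C@@:8](N)(O)[C:4]#N>>C=[C:1]=[C:8](N)O.C[NH:3][C:4]#N`.

What must change? N3-C4 forms, while C8-C4 and N3-C1 break, and C8-C1 rises to a double bond. The reacting atoms N3, C1, C8 and C4 form a ring of four atoms at the transition state.

What would you expect from these structures alone? The forecaster reasoned that the amino and hydroxy groups on C8 would carry positive character as the cyano group departed. It reasoned that C8-C4 would therefore be the easiest bond to stretch, and that N3-C4 could tighten only once the cyano group had loosened. The forecaster expected two stages along the path: stretching of C8-C4, then capture of C4 by N3 with release of C1. It thought that breaking a carbon-carbon bond to a nitrile would be costly, and that the products would not lie strongly downhill. The forecaster concluded that the transition state would be central, and that the barrier would reflect that cost.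

Now take the path from the reactant end. The level is B3LYP-D3(BJ)/def2-SVP in the gas phase and the energies are given in electronic energy, unless something else is named; a barrier is counted from the minimum at the reactant end of the path. Bond orders are Wiberg bond orders in the IAO basis.

Do the bonds change together or one after the other? Along the path N3-C1 changes before C8-C4. Set the three bonds side by side: N3-C4 reaches half of its change at 42% of the stretch of the path in which the bonds change; C8-C4 reaches half of its change at 73% of that stretch; N3-C1 reaches half of its change at 55% of that stretch. On the sequence of N3-C4 and C8-C4: the blind forecast that C8-C4 would change before N3-C4 along the path does not hold: along the path N3-C4 changes before C8-C4. The forecast that the path would run in two stages does not hold: the path has a single stage.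

Where does the transition state lie? The transition state lies at 64% of the stretch of the path in which the bonds change. Look at the bonds around N3 and C4 at that point: 64% into the stretch of the path in which the bonds change, the electronic energy at B3LYP-D3(BJ)/def2-SVP in the gas phase stands at 86.0 kcal/mol above the minimum at the reactant end of the path; N3-C4 is 1.47 Å long (bond order 0.90), C8-C4 is 1.69 Å long (0.65), N3-C1 is 2.13 Å long (0.37).

Now compare the three bonds at this saddle. At the transition state, C8-C4 is less advanced than N3-C4. At the transition state, N3-C1 is further along than C8-C4. N3-C4 and N3-C1 are about equally far along at the transition state. As for its place on the way, the blind forecast that the transition state would be central holds: the three forming and breaking bonds have made 58% of their change in bond order at the transition state, on average: by that measure (under 40% early, over 60% late) it is central; where it lies on the way, in per cent of the stretch, is another measure.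

How high is the climb? One answer is a 92.1 kcal/mol barrier in electronic energy above the minimum at the reactant end of the path at ωB97M-V/def2-TZVP//B3LYP-D3(BJ)/def2-SVP in the gas phase. Beside it stands an 86.0 kcal/mol barrier in electronic energy above the minimum at the reactant end of the path at B3LYP-D3(BJ)/def2-SVP in the gas phase. The blind forecast of 40.0 kcal/mol for the barrier in electronic energy above the minimum at the reactant end of the path at B3LYP-D3(BJ)/def2-SVP in the gas phase was 46.0 kcal/mol too low.

Go on along the path and look at C8-C4 and N3-C1 once more: 97% into the stretch of the path in which the bonds change, the electronic energy at B3LYP-D3(BJ)/def2-SVP in the gas phase stands at 54.0 kcal/mol above the minimum at the reactant end of the path; N3-C4 is 1.36 Å long (bond order 1.14), C8-C4 is 2.26 Å long (0.09), N3-C1 is 2.53 Å long (0.01). Note that the point at 97% of that stretch is not the path's end: its energy stands 30.2 kcal/mol above the minimum at the product end of the path. The step has a reaction energy of 23.8 kcal/mol in electronic energy between the minima at the two ends of the path at B3LYP-D3(BJ)/def2-SVP in the gas phase.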